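How far apart do two kinds of calculation put the barrier of `O=c1o[cH:3][cH:4][cH:6][cH:8]1.C[C:2](C)=[CH:9]C#N>>C[C:2]1(C)[C@H:8]2C(=O)O[C@H:3]([CH:4]=[CH:6]2)[C@@H:9]1C#N`, and what do I allow for on a next step of this kind?

As drawn, from left to right, this step is a Diels-Alder reaction of a 2-pyrone with an alkene.

Two bonds form: C8-C2 and C3-C9. No bond breaks outright, and the remaining changes are changes of bond order. C2-C9 drops to a single bond. In the pyrone ring, C8-C6 drops to a single bond, C4-C3 drops to a single bond, and C6-C4 rises to a double bond.

Take the pyrone now. Its ring holds six atoms: the ring oxygen, the carbonyl carbon, and the four carbons C3, C4, C6 and C8, each of which carries one hydrogen. C3 is bonded to the ring oxygen. C8 is bonded to the carbonyl carbon, whose second oxygen stands outside the ring. The two ends of the run of four carbons are therefore attached to the two ends of the ring's ester group.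

The alkene has two different ends. C2 carries two methyl groups and no hydrogen. C9 carries one hydrogen and the cyano group. The new bonds pair C2 with C8 and C9 with C3: the dimethyl end meets the carbon attached to the carbonyl carbon, and the cyano end meets the carbon attached to the ring oxygen.

New in the product is a carbocycle through C8, C2, C9, C3, C4 and C6, with the ester group left as a bridge between C8 and C3. C2 now bears its two methyl groups between C8 and C9, C3 keeps its oxygen and its hydrogen, and C8 keeps the carbonyl carbon and its hydrogen. C9 keeps the cyano group and its hydrogen.

Both barriers are electronic energies in the gas phase, counted from the separated molecules, on geometries from B3LYP-D3(BJ)/def2-SVP. Between M06-2X/def2-TZVP and ωB97M-V/def2-TZVP this step's barrier moves by +0.2 kcal/mol: from 22.3 kcal/mol to 22.5 kcal/mol. Eight of ten of the 36 steps of its class computed alike show a move between -0.4 kcal/mol and +0.5 kcal/mol, with a median of 0.0 kcal/mol: this step lies inside that span. The class's median move, 0.0 kcal/mol, is small: what counts on a next step of this class computed alike is the allowance: the barrier at M06-2X/def2-TZVP with the median added came within 0.5 kcal/mol of the barrier at ωB97M-V/def2-TZVP in eight of ten or more of these steps. For this step too the sum came within the allowance: 22.3 kcal/mol, 0.2 kcal/mol from its barrier at ωB97M-V/def2-TZVP; with nothing added the two barriers lie 0.2 kcal/mol apart; this step is one of the 36 steps counted.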